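A: Begin with what the forecaster could see: the structures, the bonds that change, the level, the medium and the question asked. It saw no number of the calculation. The step before it was `C([NH2+:7][C@@:1]([O-:4])([C@@H](S)Cc1ccc(OCc2n(C)c3cc(OC)ccc3n2)cc1)OCC(F)(F)F)CC.c1[nH:9][c:10](=[O:8])ccc1>>n1(C)c2c(ccc(c2)OC)nc1COc1ccc(C[C@H](S)[C@@:1]([OH:4])(OCC(F)(F)F)[NH:7]CCC)cc1.[c:10]1([OH:8])cccc[n:9]1`.

B: What kind of step is that?

A: The step is a proton relay by way of 2-pyridone which converts a zwitterionic tetrahedral adduct into the neutral form.

B: Read the structures for me.

A: In the substrate N7 carries the positive charge and O4 the negative one. In the pyridone H9 sits on N9, and O8 is the carbonyl oxygen on C10. O4-H9 and H7-O8 form; N7-H7 and N9-H9 break. In the products N7 and O4 carry no formal charge, and the former H7 sits on O8.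

B: What did the forecaster make of the energy?

A: The forecaster reasoned that separated charges should make the substrate very high in energy. The forecaster argued that neutralising them should release a lot of energy. The pyridone should pay a little to change tautomer. The forecaster pictured one cyclic arrangement with its contacts in place in the reactants, so little reorganisation should be needed. The forecaster concluded that the step should be strongly downhill, and it judged the barrier accordingly.

B: And the bonds to H9?

A: The forecaster reasoned that so exothermic a step should have an early transition state, with H9 closer to N9 than to O4. The forecaster assumed that a strong contact in the reactants should stretch N9-H9 beyond its normal length.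

B: Now the calculation. What is the barrier?

A: The neural network potential OrbMol v2 gave the energies and geometries. Barriers start from the minimum on the reactant side, as gas-phase free energy (298 K, 1 atm, low modes after Grimme), where nothing else is named; in that minimum the molecules form a single complex. The computation yields a 2.0 kcal/mol barrier. The blind forecast of 2.5 kcal/mol for the barrier lies 0.5 kcal/mol over the calculated value. The path was followed from a single initial conformer.

B: And the step as a whole?

A: Its balance is a -4.1 kcal/mol reaction energy, between the minima at either end, with the products together as one complex.

B: How far have the bonds changed at the transition state?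

A: GFN2-xTB gave the Wiberg bond orders. The two bonds to H7 show N7-H7 with a bond order of 0.58 at the transition state and H7-O8 with a bond order of 0.31. The two bonds to H9 show N9-H9 with a bond order of 0.42 and O4-H9 with a bond order of 0.45. The carbon-oxygen bonds at C1 and at C10 carry C1-O4 with a bond order of 1.12 and O8-C10 with a bond order of 1.33.

B: What are the lengths around H7?

A: The substrate has N7-H7 of length 1.05 Å at the path's reactant end, and the saddle point has N7-H7 of length 1.17 Å at the saddle point. The same picture holds H7-O8 measuring 1.34 Å at the saddle point, and the product has H7-O8 measuring 1.00 Å at the path's end.

B: Now N9-H9.

A: The pyridone has N9-H9 at 1.05 Å at the path's reactant end, and the saddle point has N9-H9 of length 1.30 Å in the transition state. The guess of 1.18 Å for N9-H9 is 0.12 Å shorter than the calculated value.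

B: And the bond from H9 to O4?

A: The product has O4-H9 at 0.99 Å at the end of the path, and the saddle point has O4-H9 at 1.19 Å in the transition structure. The forecast of 1.34 Å for O4-H9 is 0.15 Å longer than the calculated value. The potential imitates ωB97M-V with def2-TZVPD. The energy of the saddle point was lowered by three tenths of a kcal/mol, a shift fitted to DFT on like steps.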